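The bonds to be made and broken stand in the drawn reaction, `Clc1cc[n:9]cc1.Clc1ccc([C:4](=[O:1])[O:2][OH:7])cc1>>Clc1cc[n+:9]([O-:7])cc1.Clc1ccc([C:4]([OH:1])=[O:2])cc1`: N9-O7 and H7-O1 form, while O7-H7 and O7-O2 break. On the left, N9 is the nitrogen of a six-membered ring with chlorine on the carbon opposite it. In the peracid, O7 carries H7 and is joined to O2, and O2 is joined to C4, which is double-bonded to O1. On the right, N9 carries O7, with a formal plus on N9 and a formal minus on O7, and the former H7 is bonded to O1. In the acid, C4-O1 drops to a single bond and O2-C4 rises to a double bond.

What is this step, then, read from the structures alone?

The step drawn here, read from left to right, is an oxidation of a pyridine at nitrogen to its N-oxide by a peracid.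

The drawing leaves two things open: how high the saddle point between the two sides stands, and what that height comes to at other levels of theory. The saddle point and the minima on both sides were optimised at B3LYP-D3(BJ)/def2-SVP. The other two levels here are single points on those geometries.

How high is the saddle point at the geometry's own level? What follows is electronic energy at B3LYP-D3(BJ)/def2-SVP in the gas phase, with each barrier counted from the separated molecules, wherever nothing else is named. The calculation gives a barrier that comes to 11.5 kcal/mol in electronic energy above the separated molecules at B3LYP-D3(BJ)/def2-SVP in the gas phase. For the two sides of the step, the computed value is a reaction energy of -25.3 kcal/mol in electronic energy between the separate, relaxed molecules of the two sides at B3LYP-D3(BJ)/def2-SVP in the gas phase.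

What does a single point at M06-2X/6-31G(d) give for this saddle point? The energies there come out as a barrier that comes to 24.1 kcal/mol in electronic energy above the separated molecules at M06-2X/6-31G(d)//B3LYP-D3(BJ)/def2-SVP in the gas phase. The two sides of the step stand at a reaction energy of -21.0 kcal/mol in electronic energy between the separate, relaxed molecules of the two sides at M06-2X/6-31G(d)//B3LYP-D3(BJ)/def2-SVP in the gas phase. How large is the shift in the barrier? Set against B3LYP-D3(BJ)/def2-SVP, M06-2X/6-31G(d)//B3LYP-D3(BJ)/def2-SVP raises the barrier, counted from the separated molecules, by 12.6 kcal/mol; both barriers are in electronic energy in the gas phase.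

What does the remaining single point give? For the saddle point, the calculation has a barrier that comes to 16.8 kcal/mol in electronic energy above the separated molecules at PBE0-D3(BJ)/def2-TZVP//B3LYP-D3(BJ)/def2-SVP in the gas phase. Between the two sides lies a reaction energy of -25.7 kcal/mol in electronic energy between the separate, relaxed molecules of the two sides at PBE0-D3(BJ)/def2-TZVP//B3LYP-D3(BJ)/def2-SVP in the gas phase. And the shift in the barrier for this single point? Set against B3LYP-D3(BJ)/def2-SVP, PBE0-D3(BJ)/def2-TZVP//B3LYP-D3(BJ)/def2-SVP raises the barrier, counted from the separated molecules, by 5.3 kcal/mol; both barriers are in electronic energy in the gas phase.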